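In `Cl[c:6]1o[cH:4][cH:8][cH:9]1.c1coc(C[CH:1]=[O:2])c1>>Cl[C@:6]12O[C@H:4]([CH:8]=[CH:9]1)[O:2][C@H:1]2Cc1ccco1` C6 and C4 are the two ring carbons bonded to the furan oxygen; C6 bears the chlorine and C4 a hydrogen. The aldehyde brings C1 and O2, and C1 carries a methylene group that bears a 2-furyl group. In `Cl[c:6]1o[cH:4][cH:8][cH:9]1.FC(F)C[CH:1]=[O:2]>>FC(F)C[C@@H:1]1[C@:6]2(Cl)O[C@@H:4]([CH:8]=[CH:9]2)[O:2]1` that methylene bears a difluoromethyl group instead. The changed group sits one atom away from C1, an atom that gains a bond. Two new bonds are drawn: C6-C1 forms and C4-O2 forms, closing the bridged products `Cl[C@:6]12[CH:9]=[CH:8][C@H:4]([O:2][C@H:1]1Cc1ccco1)O2` and `FC(F)C[C@H:1]1[O:2][C@@H:4]2[CH:8]=[CH:9][C@@:6]1(Cl)O2`. In these products C9-C8 rises to a double bond, while C6-C9, C8-C4 and C1-O2 each drop to a single bond.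

The forecaster reasoned that the two fluorines would pull electron density through the methylene and make C1 a better acceptor. The forecaster thought that a 2-furyl group on that methylene would activate the carbonyl less. The forecaster concluded that the difluoromethyl member should have the lower barrier, and it guessed a size for the gap.

Unless something else is named, barriers are counted from the separated molecules and given in electronic energy, in the gas phase, at ωB97M-V/def2-TZVP//B3LYP-D3(BJ)/def2-SVP. Each member's transition state is the exo one; the endo paths are not compared here. On the direction of the effect, the blind forecast that the difluoromethyl member would have the lower barrier holds: the barrier in electronic energy above the separated molecules at ωB97M-V/def2-TZVP//B3LYP-D3(BJ)/def2-SVP in the gas phase for the 2-furyl member, 24.1 kcal/mol, is higher than that for the difluoromethyl member, 22.7 kcal/mol. In the calculation, the barrier in electronic energy above the separated molecules at ωB97M-V/def2-TZVP//B3LYP-D3(BJ)/def2-SVP in the gas phase of the difluoromethyl member lies 1.4 kcal/mol below that of the 2-furyl member. The blind forecast of 1.5 kcal/mol for the gap by which the difluoromethyl member would lie below the other, both barriers taken in electronic energy above the separated molecules at ωB97M-V/def2-TZVP//B3LYP-D3(BJ)/def2-SVP in the gas phase, came out 0.1 kcal/mol too large, which counts as a hit.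

By bond order is meant the Wiberg bond order in the IAO basis, at B3LYP-D3(BJ)/def2-SVP. C1 carries the methylene that holds the changed group. The bond to ask about at the transition state is C6-C1, and then C4-O2. For these two bonds and for their evenness, the two members are about the same in the mean share of their change in bond order that the two forming bonds have made, the share of its change in bond order that C6-C1 has made, the share of its change in bond order that C4-O2 has made and the synchronicity, all at the transition state. Along the path, the transition state is central in both members. For the end of the step, the reaction energy in electronic energy between the separate, relaxed molecules of the two sides at ωB97M-V/def2-TZVP//B3LYP-D3(BJ)/def2-SVP in the gas phase for the 2-furyl member, -1.9 kcal/mol, is higher than that for the difluoromethyl member, -3.5 kcal/mol. A second look at the two barriers closes the account: the barrier in electronic energy above the separated molecules at B3LYP-D3(BJ)/def2-SVP in the gas phase for the 2-furyl member, 22.5 kcal/mol, is higher than that for the difluoromethyl member, 20.8 kcal/mol.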